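Which bonds move when this molecule comes apart, and how high is the climb?

Good question, and the place to begin is the drawing: `C=[N:9][CH2:6][O:4][C:3](=C)NC>>[O:4]=[CH2:6].C=[N:9][C:3](=C)NC`. On the reactant side, C3 carries three groups: a methylene end joined by a double bond, an amino nitrogen with one methyl group and one hydrogen, and the ether oxygen O4. O4 links C3 to the methylene C6, and C6 is joined to N9. N9 carries a double bond to a terminal methylene. So the chain runs C3, O4, C6, N9, and the two ends of that chain are the atoms that have to meet. On the right stand two molecules: `[CH2:6]=[O:4]`, which holds O4 and C6, and `C=[N:9][C:3](=C)NC`, in which N9 sits on C3.

The bonds that change can be read off the two sides. C3-N9 is the new bond. C3-O4 breaks, C6-N9 breaks, and C6-O4 rises to a double bond. One bond forms and two break, and in the transition state the reacting atoms form a ring of four atoms.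

Before any numbers, here is how a forecaster reasoned from the structures. The forecaster thought that N9 should be the only nucleophile available to C3. It expected the lone pair on N9 to engage C3 first, with C3-O4 still essentially intact. It reasoned that the oxygen would leave only once C3-N9 had substantially formed. It expected C6-N9 to release at the end of that sequence. The forecaster judged that a ring of four atoms and a poor match of nucleophile and electrophile should make the barrier high. It thought the transition state should sit roughly midway, with the forming bond ahead of the breaking bonds. The forecaster concluded that the path should run in two stages across a single saddle, with bond formation followed by cleavage.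

Now to the calculation. What follows is electronic energy at B3LYP-D3(BJ)/def2-SVP in the gas phase wherever nothing else is named, with each barrier counted from the minimum at the reactant end of the path. Bond orders are Wiberg bond orders in the IAO basis.

At each stop we look at the same three bonds: C3-N9, which forms, and C3-O4 and C6-N9, which break. 2% into the stretch of the path in which the bonds change, the electronic energy at B3LYP-D3(BJ)/def2-SVP in the gas phase stands at 34.3 kcal/mol above the minimum at the reactant end of the path; C3-N9 is 2.07 Å long (bond order 0.12), C3-O4 is 1.47 Å long (0.90), C6-N9 is 1.42 Å long (1.03).

Where does the transition state lie on this stretch? The transition state comes at 28% of the stretch of the path in which the bonds change. Look at the two bonds on C3 there, and at C6-N9. 28% into the stretch of the path in which the bonds change, the electronic energy at B3LYP-D3(BJ)/def2-SVP in the gas phase stands at 58.1 kcal/mol above the minimum at the reactant end of the path; C3-N9 is 1.73 Å long (bond order 0.57), C3-O4 is 1.79 Å long (0.48), C6-N9 is 1.47 Å long (0.93). The blind forecast that the transition state would be central does not hold: judged by how far the bond changes have come, the transition state is early.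

How high is that saddle? The climb comes out as a barrier in electronic energy above the minimum at the reactant end of the path at B3LYP-D3(BJ)/def2-SVP in the gas phase that comes to 58.1 kcal/mol. Beside it stands a barrier in electronic energy above the minimum at the reactant end of the path at ωB97M-V/def2-TZVP//B3LYP-D3(BJ)/def2-SVP in the gas phase that comes to 58.7 kcal/mol. On the height of the saddle, the blind forecast of 42.0 kcal/mol for the barrier in electronic energy above the minimum at the reactant end of the path at B3LYP-D3(BJ)/def2-SVP in the gas phase was 16.1 kcal/mol too low.

Next comes the sequence. Do the bonds change together, or one after the other? Take the two bonds on C3 and then the bond between C6 and N9. C3-N9 is half changed at 26% of the stretch of the path in which the bonds change, and C3-O4 is half changed at 27% of that stretch. For the remaining bond, C6-N9 is half changed at 67% of that stretch. Set side by side, along the path C6-N9 lags behind C3-N9, and along the path C6-N9 lags behind C3-O4. Turning to the two bonds on C3, the blind forecast that C3-N9 would change before C3-O4 along the path does not hold: along the path C3-N9 and C3-O4 change together. The forecast that the path would run in two stages does not hold: along the path the bonds change in one stage.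

Now go on beyond the saddle. The bond to watch there is C6-N9. 99% into the stretch of the path in which the bonds change, the electronic energy at B3LYP-D3(BJ)/def2-SVP in the gas phase stands at 20.8 kcal/mol above the minimum at the reactant end of the path; C3-N9 is 1.41 Å long (bond order 1.04), C3-O4 is 2.82 Å long (0.00), C6-N9 is 2.19 Å long (0.17). The point at 99% of that stretch is not the path's end: its energy stands 13.6 kcal/mol above the minimum at the product end of the path. The calculation gives a reaction energy in electronic energy between the minima at the two ends of the path at B3LYP-D3(BJ)/def2-SVP in the gas phase that comes to 7.2 kcal/mol.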